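Read the structures in `O[C@@H]1[C@@H](CO)O[C@H]([C@H](O)[C@H]1O)Oc1c([c:3]c(cc1)-c1oc2cc(ccc2c(c1)=O)O)OC[CH:5]=[CH2:2]>>O=c1c2ccc(cc2oc(c1)-c1ccc(O[C@H]2[C@@H]([C@H]([C@H](O)[C@H](O2)CO)O)O)c2OC[CH:5][CH2:2][c:3]21)O`. C3 is a carbon of the benzene ring with an open valence and no hydrogen. One of its ring neighbours bears the allyl ether oxygen, and the other bears the fused oxygen heterocycle with its ketone. The sugar's oxygen stands on the ring carbon next to the ether-bearing carbon. From the ether oxygen, a methylene group links to C5, which carries one hydrogen and is double-bonded to the terminal methylene carbon C2.

Which bonds have to change? Comparing the two drawn sides, C2-C3 forms. C2-C5 drops to a single bond, and the open valence stands on C5 in the product. This is a six-membered ring closure by an aryl radical on an allyl group.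

How far apart are C2 and C3 at the saddle, and what has happened to the double bond there? The optimised transition state has C2-C3 measuring 2.34 Å at the transition state, beside a C2-C5 length of 1.34 Å in the transition structure. For comparison, the drawn double bond appears as C2-C5 at 1.32 Å at the reactant end. On the other side of the step, the new ring has a C2-C3 distance of 1.51 Å at the path's end and C2-C5 at 1.48 Å at the path's end.

How high is the barrier to this closure? For all energies here, values are gas-phase electronic energy, counted from the minimum at the start of the path. The energies and structures were taken from a neural network potential named OrbMol v2. Closing the ring through this transition state costs a 7.1 kcal/mol barrier. One initial conformer stands behind the barrier.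

And where does the step finish? The calculation assigns it a -37.2 kcal/mol reaction energy, between the path's two minima. The potential approximates ωB97M-V/def2-TZVPD.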